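A: Which bonds change in this reaction, `Fc1ccc([C:1]#[N+:6][CH2-:2])cc1.C=[C:4]=[CH2:3]>>C=[C:4]1[C:1](c2ccc(F)cc2)=[N:6][CH2:2][CH2:3]1`, and what does the calculation give for its barrier?

B: Two bonds have to be made, C1-C4 and C2-C3, and C4-C3 drops to a single bond. As drawn, from left to right, this step is a 1,3-dipolar cycloaddition of a nitrile ylide to an alkene. The ylide `[CH2-:2][N+:6]#[C:1]c1ccc(F)cc1` has a para-fluorophenyl group on C1. C1 is triple-bonded to N6, which bears the formal positive charge, and N6 is joined to C2, a methylene carbon with the formal negative charge. Its partner is allene, `C=[C:4]=[CH2:3]`, a chain of three carbons with two double bonds: C3 is one methylene end, C4 is the central carbon, and the other methylene end has no label. The product `C=[C:4]1[CH2:3][CH2:2][N:6]=[C:1]1c1ccc(F)cc1` carries no formal charges and has a five-membered ring with the atoms in the order C1, N6, C2, C3, C4. In that ring C1 is double-bonded to N6, C2 and C3 are adjacent methylene carbons, and C4 carries the unlabelled methylene carbon by a double bond outside the ring. A solvent model enters by single points alone, on the geometries optimised in the gas phase; barriers are told in electronic energy, at B3LYP-D3(BJ)/def2-SVP; every barrier is taken from the separated molecules. In the gas phase this step's barrier is 5.8 kcal/mol; in a conductor-like polarizable continuum model of toluene it is 6.5 kcal/mol, and the shift is +0.7 kcal/mol. Looking at all 166 counted steps of this class, the barrier shifts by a median of +1.0 kcal/mol, in eight of ten steps by +0.5 kcal/mol to +1.5 kcal/mol; this step is one of the counted; it lies within that span. Turning to a further step of this class, the estimate of the barrier in the conductor-like model of toluene is the value in the gas phase plus 1.0 kcal/mol, in most cases within 0.5 kcal/mol (so far does the span reach from its median); the margin is on the shift alone, not on how true the continuum model is. For the step at hand, 5.8 kcal/mol plus 1.0 kcal/mol gives 6.8 kcal/mol, while the conductor-like model of toluene gives 6.5 kcal/mol, a distance of 0.3 kcal/mol, inside the margin; with nothing added the gap would be 0.7 kcal/mol.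

How often such an estimate holds was counted on some computed cases of the class; for further cases it may hold less often.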